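Which bonds change in `C[c:7]1[c:3](N)[n:8]o[c:5]1N>>C[C:7]1=[C:3](N)[N:8]2O[C:5]21N`, and where does the barrier of this step stand among steps of its kind?

Sorted by what happens to the bonds, this step stands with steps that start from one molecule, from two public data sets, recomputed alike, in which likewise a carbon-nitrogen bond forms, an aromatic carbon-carbon bond becomes a double bond, an aromatic carbon-carbon bond becomes a single bond, an aromatic carbon-nitrogen bond becomes a single bond, an aromatic carbon-oxygen bond becomes a single bond and an aromatic nitrogen-oxygen bond becomes a single bond. Membership goes by the changing bonds and by which of them share an atom, not by what else the molecule bears; the largest member has 10 non-hydrogen atoms.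

The one bond to be made is C5-N8, and no bond is broken outright; three others change their order. C5-C7 drops to a single bond, C3-C7 rises to a double bond, and C3-N8 drops to a single bond. The reactant is an isoxazole, a single five-membered ring made up of C3, C7, C5, the ring oxygen and N8. C3 bears an amino group, C7 a methyl group and C5 an amino group as well, while N8 carries no substituent and is bonded only to C3 and the ring oxygen. C5 and N8 are the two neighbours of that oxygen. Neither structure carries a formal charge. The product is a bicyclic isomer in which the new bond C5-N8 is shared by two new rings: a four-membered ring of C5, C7, C3 and N8, and a three-membered ring of C5, N8 and the oxygen. C5 now bears four single bonds, to N8, the oxygen, C7 and its amino group, and N8 bears three, to C3, C5 and the oxygen.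

Gas phase, electronic energies, barriers from the minimum at the reactant end of the path; the geometries come from B3LYP-D3(BJ)/def2-SVP. This step's barrier reads 74.7 kcal/mol at B3LYP-D3(BJ)/def2-SVP and 72.2 kcal/mol at ωB97M-V/def2-TZVP, a move by -2.5 kcal/mol. Among the 33 steps of its class computed alike the median move is -3.3 kcal/mol; between -4.0 kcal/mol and -2.8 kcal/mol lie eight of ten: this step lies over the upper end of that span. The barrier at B3LYP-D3(BJ)/def2-SVP with the class's median added came within 0.7 kcal/mol of the barrier at ωB97M-V/def2-TZVP in eight of ten or more of these steps: allow for as much on a next step of the class. Left as it stands, this step's 74.7 kcal/mol at B3LYP-D3(BJ)/def2-SVP lies 2.5 kcal/mol from its barrier at ωB97M-V/def2-TZVP; with the median added the sum reads 71.4 kcal/mol and misses by 0.8 kcal/mol: outside the allowance. The 33 steps counted include this step.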